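Two bonds have to change in `C1CC1[C@H](n1c[c:6]([Cl:2])nc(N(CC)c2c(cc(c(c2)C)C)C)c1=O)CC.c1[n-:1]ncc1>>O=c1c(N(c2cc(c(C)cc2C)C)CC)n[c:6](cn1[C@@H](C1CC1)CC)-[n:1]1cccn1.[Cl-:2]`: C6-N1 forms and C6-Cl2 breaks. The pyrazolide is a five-membered ring with a formal negative charge, and N1 bears that charge. The substrate contains a six-membered ring. C6 belongs to that ring and bears Cl2. The substrate also carries a cyclopropyl ring, an ethyl group on an amine nitrogen and a benzene ring with three methyl groups; none of their bonds changes. In the products the negative charge stands on the chloride.

As drawn, the step is an attack of an anion on a halogen-bearing aromatic carbon.

How high is the saddle point between these two sides? Is that height one number or several? In which kind of energy is it quoted, and from which zero is it counted?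

One convention comes first: the scale is gas-phase electronic energy, from the separate molecules, except where stated. Both energies and geometries stem from OrbMol v2, a neural network potential. On that footing the saddle point shows a 7.1 kcal/mol barrier, in electronic energy, above the separated molecules. A single starting conformer underlies the barrier.

Does the kind of energy move that number? Beside the bare electronic energy stands the free energy, with its low modes treated after Grimme. That treatment counts each vibration as something between an oscillator and a free rotor, and the softer the vibration, the closer it stands to the rotor. In the calculation, the barrier measured from the separated molecules grows by 12.4 kcal/mol when free energy (low modes after Grimme, 1 atm and 298 K) is used instead of electronic energy. The saddle point then shows a 19.5 kcal/mol barrier, in free energy, above the isolated molecules.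

What about the zero of the count? Two partners offer two zeros: the molecules apart, and the pair that they form. Here from the complex of the two partners the electronic barrier is 24.7 kcal/mol higher than from the separate molecules. The saddle point shows a 31.8 kcal/mol barrier, in electronic energy, above the partners' complex. In free energy it shows a 31.3 kcal/mol barrier, in free energy, above the complex of both partners.

Where does the step lead? This step has a reaction energy of -28.9 kcal/mol, in electronic energy, between the two end minima, where the products stay together as one complex (a count from the complex of the reactants, not from the separated molecules). The potential stands in for ωB97M-V in def2-TZVPD. To agree with DFT on similar steps, the energy of the saddle point was lowered by three tenths of a kcal/mol.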